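A: The step as drawn: `c1ccc(-c2csc(n2)-c2nc(Nc3cccc(F)c3)sc2)c(c1)OC[C:6]#[CH:8].C1C([N:9]=[N+:2]=[N-:5])CCCC1>>[n:2]1[n:9]([c:6]([cH:8][n:5]1)COc1ccccc1-c1nc(sc1)-c1csc(Nc2cccc(c2)F)n1)C1CCCCC1`. The forecaster reasoned that the azide would add across the terminal triple bond, with both new bonds forming in one step.

B: The drawing shows a cycloaddition of an azide to a terminal alkyne that gives the 1,5-triazole. Which atoms meet?

A: C8-N5 and C6-N9 are the new bonds. C8 is the terminal alkyne carbon, and C6 bears the methylene group of the ether link. N9 bears the cyclohexyl ring, and N5 is the terminal azide nitrogen.

B: What did the forecaster have to go on?

A: The forecaster was given the drawings, the changing bonds, the method and what was asked, and no number.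

B: And the aryl-thiazole framework?

A: The forecaster judged that it would matter little, since the methylene ether link should insulate it.

B: What would govern the height of the barrier, then?

A: The forecaster thought the alkyne essentially unactivated, with only a mild pull from the oxygen. It reasoned that such a pairing would have no strong donor-acceptor match. It expected the azide to bend substantially and the alkyne to bend away from linearity. That distortion cost should be the main part of the barrier. It also expected a small penalty from the cyclohexyl group lying next to the methylene group.

B: And the two forming bonds?

A: The forecaster reasoned that C6-N9 should be the longer one, because the cyclohexyl and methylene groups would push against each other. It expected the bond from the exposed N5 to the unhindered C8 to advance further.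

B: Now the calculation. How high does the barrier lie?

A: Behind both energies and geometries stands the neural network potential OrbMol v2. The potential approximates ωB97M-V with def2-TZVPD. Geometries and energies both carry a correction from a small network taught on related steps at the potential's target DFT level. Counting starts at the two partners' complex, with gas-phase electronic energy. The calculation arrives at a barrier of 25.0 kcal/mol. The blind guess of 22.0 kcal/mol for the barrier turned out 3.0 kcal/mol too low. The start is one located arrangement of the partners, in one conformer, which need not be the lowest.

B: And the overall energy change?

A: The step has an energy change of -68.7 kcal/mol from one end of the path to the other.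

B: What do the new bonds measure in the product?

A: The product has C8-N5 measuring 1.35 Å at the end of the path and C6-N9 measuring 1.35 Å at the path's product end.

B: And the bonds at the transition state?

A: GFN2-xTB supplied charges and Wiberg bond orders. There the forming bonds carry a bond order of 0.30 for C8-N5 at the saddle point and a bond order of 0.26 for C6-N9. The alkyne stands at a bond order of 2.58 for C8-C6. The azide chain shows a bond order of 1.49 for N9-N2 and a bond order of 2.05 for N2-N5.

B: What are the lengths of the two forming bonds in that structure?

A: The computed geometry has C8-N5 at 2.11 Å in the transition state. The guess of 2.13 Å for C8-N5 proved 0.02 Å too long.

B: The other one?

A: The same geometry has C6-N9 measuring 2.14 Å in the transition state. The guess of 2.20 Å for C6-N9 came out 0.06 Å too long.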